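What can be read off the drawings before any number is brought in? The alkene `[CH2:4]=[C:2](C)C` has two methyl groups on C2, and C4 is its terminal methylene end. The partner `[OH:1][CH:6]1C[O:9]1` is a three-membered ring in which O9 bridges C6 and a methylene carbon, and C6 also bears the hydroxyl group made of O1 and H1. In the product `C[C:2](C)([CH3:4])[O:9]C[CH:6]=[O:1]` the former H1 sits on C4, O9 sits on C2, and C6 has become an aldehyde carbon.

Which bonds must change to get there? C4-H1 forms and C2-O9 forms. O1-H1 breaks and C6-O9 breaks. The link C6-O1 rises to a double bond, and C2-C4 drops to a single bond. The reacting atoms O1, C6, O9, C2, C4 and H1 form a ring of six atoms in the transition state.

What would one expect from the structures alone? The forecaster reasoned that the lone pair on O1 would push toward C6 and loosen the ring bond to O9. It thought that opening the small ring would be the cheapest part of the event. The forecaster argued that handing H1 to an unactivated carbon would be the costly part. It expected the hydrogen transfer and the ring opening to come ahead of the closure of O9 onto C2, so that the path would run in two stages through a single transition state. The forecaster judged that an energy-releasing reaction should keep the transition state from being late, and it expected a central one. The forecaster concluded that moving a hydrogen to carbon while four heavy-atom bonds rearrange should cost a good deal.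

Two conventions have to be known before the path can be followed. On the energies, what follows is electronic energy at B3LYP-D3(BJ)/def2-SVP in the gas phase wherever nothing else is named, with each barrier counted from the complex of the two partners. On the bonding measures, the charges are IAO charges and the bond orders are of Wiberg's kind, in the IAO basis.

Where do the four bonds stand at the reactant end of the stretch? The things to look at are the hydroxyl hydrogen, the ring bond at C6 and the gap between O9 and C2: 1% into the stretch of the path in which the bonds change, the electronic energy at B3LYP-D3(BJ)/def2-SVP in the gas phase stands at 13.2 kcal/mol above the complex of the two partners; C4-H1 is 1.83 Å long (bond order 0.07), C2-O9 is 2.47 Å long (0.03), O1-H1 is 0.98 Å long (0.77), C6-O9 is 1.53 Å long (0.83).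

How high is the top? The calculation gives a 36.9 kcal/mol barrier in electronic energy above the complex of the two partners at B3LYP-D3(BJ)/def2-SVP in the gas phase. On the same geometries the second level gives a 43.6 kcal/mol barrier in electronic energy above the complex of the two partners at ωB97M-V/def2-TZVP//B3LYP-D3(BJ)/def2-SVP in the gas phase. On the height: the blind forecast of 33.0 kcal/mol for the barrier in electronic energy above the complex of the two partners at B3LYP-D3(BJ)/def2-SVP in the gas phase came out 3.9 kcal/mol too low.

Where on the path does that top lie? In the calculation the transition state comes at 37% of the stretch of the path in which the bonds change. On its position: the blind forecast that the transition state would be central holds: judged by how far the bond changes have come, the transition state is central.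

What does each bond look like beyond the top? The place to look is the contact of O9 with C2, set beside what remains of the ring bond and of the hydroxyl bond: 75% into the stretch of the path in which the bonds change, the electronic energy at B3LYP-D3(BJ)/def2-SVP in the gas phase stands at 7.5 kcal/mol above the complex of the two partners; C4-H1 is 1.10 Å long (bond order 0.87), C2-O9 is 1.84 Å long (0.70), O1-H1 is 1.79 Å long (0.06), C6-O9 is 2.11 Å long (0.14).

Do the bonds change in separate phases? On the shape of the path: the blind forecast that the path would run in two stages does not hold: along the path the bonds change in one stage.

That leaves the two bonds at O9, one to C6 and one to C2. In the calculation C6-O9 reaches half of its change at 35% of the stretch of the path in which the bonds change, and C2-O9 reaches half of its change at 49% of that stretch. On the sequence of these two: the blind forecast that C6-O9 would change before C2-O9 along the path has the numbers leaning for it: they put C6-O9 ahead, though not by enough on every measure for a firm call.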